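Which groups sit on or next to the reacting atoms of `C1C[O:4][CH2:9][CH:1]=[CH:5]C1>>C1C[O:4][C@H:5]([CH:1]=[CH2:9])C1`? O4 is an ether oxygen bonded to the methylene carbon C9, and C9 stands next to the carbon-carbon double bond between C1 and C5. A carbon-oxygen bond forms, a carbon-oxygen bond breaks, a carbon-carbon single bond becomes a double bond and a carbon-carbon double bond becomes a single bond: this step and the other members of its class, steps that start from one molecule, taken from two public data sets and computed anew, share this pattern of bonds. Of a structure only the changing bonds, and which of them have an atom in common, decide on membership; 10 non-hydrogen atoms is the largest member's size.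

What is the reactant? It is a seven-membered ring of one oxygen and six carbons, with a single carbon-carbon double bond in it. C9 carries two hydrogens, and C1 and C5 carry one each. Three further methylene carbons make up the chain that runs from C5 round to O4.

Which bonds change, and between which atoms? The bond O4-C9 breaks and the new bond O4-C5 forms. C1-C5 drops to a single bond, and C9-C1 rises to a double bond. At the saddle point, O4, C9, C1 and C5 form a ring of four atoms.

What is new in the product? A five-membered ring has closed, made of O4, C5 and the three methylene carbons. C5 now bears O4, one hydrogen and a vinyl group, and it is a stereocentre. In that vinyl group, C9 is the methylene end.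

The geometries come from B3LYP-D3(BJ)/def2-SVP; the barriers, electronic energies in the gas phase, count from the minimum at the reactant end of the path. Between M06-2X/def2-TZVP and ωB97M-V/def2-TZVP this step's barrier moves by -4.9 kcal/mol: from 78.6 kcal/mol to 73.7 kcal/mol. Eight of ten of the 302 steps of its class computed alike show a move between -4.7 kcal/mol and -2.9 kcal/mol, with a median of -3.6 kcal/mol: this step lies under the lower end of that span. For a next step of this class computed alike: add the class's median to the barrier at M06-2X/def2-TZVP and allow for 1.1 kcal/mol: in eight of ten or more of these steps the sum lay that near the barrier at ωB97M-V/def2-TZVP. Left as it stands, this step's 78.6 kcal/mol at M06-2X/def2-TZVP lies 4.9 kcal/mol from its barrier at ωB97M-V/def2-TZVP; the class's median added gives a sum of 75.0 kcal/mol, 1.3 kcal/mol away: outside the allowance. This step is one of the 302 steps counted.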